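Look with the forecaster at the reaction as drawn: `CC(C)Oc1cc2c(C3CC3)c(/C=C/C(=O)O)c[n:5]c2cc1.C[CH2:2][Br:4]>>c1cc(OC(C)C)cc2c(C3CC3)c(/C=C/C(O)=O)c[n+:5](c21)[CH2:2]C.[Br-:4]`. The forecaster reasoned that two neutral partners would become a cation and an anion. The drawing shows a displacement of halide from an alkyl halide by the ring nitrogen of a pyridine-type ring. Now put yourself in the forecaster's place, with only these structures before you. The forecaster pictured the ring nitrogen using its lone pair to attack C2 from the back and expel bromide. What could ease the growing separation of charge? The forecaster reasoned that only the attraction between the two ions and the polarisability of the large aromatic cation would do so. The forecaster argued that this would push the barrier up.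

How good a nucleophile would the ring nitrogen be? The forecaster judged it a reasonably good one. The alkoxy group on the benzo ring should donate electron density, and the extended ring system should spread positive charge a little. The forecaster reasoned that the acrylic acid side chain would withdraw slightly and that the cyclopropyl group would partly offset it. The methyl group on C2 should add a further cost compared with a methyl halide. The forecaster assumed that the free energy barrier would stay close to the electronic one.

And the look of the transition state? The forecaster expected it to come late. Such a transition state should have C2-Br4 stretched beyond its normal length. The forming bond N5-C2 should be fairly short by comparison with the product.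

What does the calculation make of all this? Barriers start from the complex of both partners, in gas-phase free energy (Grimme's treatment of low modes, 298 K, 1 atm), save where noted. Behind both geometries and energies stands OrbMol v2 (a neural network potential).

How high does the barrier lie, then? The climb comes out as a 34.1 kcal/mol barrier, and the blind guess of 29.0 kcal/mol for the barrier proved 5.1 kcal/mol too low. The barrier rests on one starting conformer.

Now the bonds. You have C2-Br4 of length 1.96 Å at the start of the path and N5-C2 measuring 1.49 Å at the product end of the path. Charges and Wiberg bond orders were computed with GFN2-xTB. The saddle point shows N5-C2 with a bond order of 0.39 at the saddle and C2-Br4 with a bond order of 0.48. Look at the forming bond there, and you find N5-C2 of length 1.94 Å at the transition state. The forecast of 2.00 Å for N5-C2 lay 0.06 Å too long. On the breaking side you see C2-Br4 measuring 2.53 Å at the saddle point, and the forecast of 2.50 Å for C2-Br4 proved 0.03 Å too short. The potential approximates ωB97M-V with def2-TZVPD.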